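How far does the barrier of this step shift from one kind of calculation to the other, and what do I allow for on a next step of its kind?

Start with the groups that the drawing puts on and next to the reacting atoms: `C/[N+:5]([CH2-:9])=[CH:8]/C#N.CN(C)C(=O)[CH:3]=[CH2:4]>>CN(C)C(=O)[C@@H:3]1[CH2:9][N:5](C)[C@H:8](C#N)[CH2:4]1`. As drawn, from left to right, this step is a 1,3-dipolar cycloaddition of an azomethine ylide to an alkene.

Take the left-hand molecule atom by atom. Its reacting chain runs C9, N5, C8. N5 stands in the middle and carries the formal plus charge, a methyl group and a double bond to C8. C9 is a methylene end, joined to N5 by a single bond, and it carries the formal minus charge. C8 bears one hydrogen and the cyano group. The other molecule has its double bond between C3 and C4. C3 bears one hydrogen and the dimethylamide group, attached through the carbonyl carbon, while C4 is a methylene end with two hydrogens.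

Now pair the ends. C8-C4 forms, joining the carbon with the cyano group to the methylene end of the alkene. C9-C3 forms in the same step, joining the methylene end of the first molecule to the carbon with the dimethylamide group. C4-C3 drops to a single bond. What is new in the product is a five-membered ring of four carbons and one nitrogen. It carries no formal charges, and N5 has three single bonds, to its methyl group, C9 and C8. C3 and C8 are now stereocentres, with C4 between them. The transition state that joins the two sides has the shape exo, with the amide carbonyl group s-cis to the reacting C4-C3 double bond.

The geometries come from B3LYP-D3(BJ)/def2-SVP; the barriers, electronic energies in the gas phase, count from the complex of the two partners. The two molecules first bind to a complex that lies 6.5 kcal/mol below them at B3LYP-D3(BJ)/def2-SVP; the saddle point lies above that complex and 3.6 kcal/mol below the separated molecules: hence the barriers here count from the complex. Keep basis-set superposition in mind: with a double-zeta basis, partners that sit close use each other's basis functions, so the complex and the saddle point both come out a few kcal/mol too low relative to the separated molecules. Between B3LYP-D3(BJ)/def2-SVP and ωB97M-V/def2-TZVP this step's barrier moves by +1.1 kcal/mol: from 2.9 kcal/mol to 4.0 kcal/mol. Of its class 308 steps are computed alike: for them that move has a median of +1.5 kcal/mol, and eight of ten lie between +0.4 kcal/mol and +2.5 kcal/mol: this step lies inside that span. For a next step of this class computed alike: add the class's median to the barrier at B3LYP-D3(BJ)/def2-SVP and allow for 1.1 kcal/mol: in eight of ten or more of these steps the sum lay that near the barrier at ωB97M-V/def2-TZVP. On this step itself 2.9 kcal/mol with the median added gives 4.4 kcal/mol, 0.4 kcal/mol from the 4.0 kcal/mol at ωB97M-V/def2-TZVP: within that allowance; without the median added the miss is 1.1 kcal/mol; this step is one of the 308 steps counted.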